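Which bonds have to be made and which have to be broken in `CC(=O)O[CH2:4][CH2:1][O:7][C:2](C(F)(F)F)=[O:3]>>CC(=O)O[CH:4]=[CH2:1].FC(F)(F)[C:2](=[O:7])[OH:3]`? As drawn, from left to right, this step is an ester pyrolysis (syn elimination of an acid from a carboxylic or carbonic ester). Read the labels with me and you find one bond to make, H4-O3, and two to break, H4-C4 and C1-O7. Three further bonds change their order, and we will come to those in a moment.

What is the reactant? In `CC(=O)O[CH2:4][CH2:1][O:7][C:2](=[O:3])C(F)(F)F` you have a chain of two carbons, C4 and C1, with an ester oxygen on each. C4 bears the acetoxy group and two hydrogens, one of which is H4. C1 bears two hydrogens and O7, and O7 leads on to the carbonyl carbon C2. What does C2 carry? It carries the double-bonded oxygen O3 and a trifluoromethyl group. The carbonyl group of the acetoxy unit stands on neither list of changing bonds, and you find it unchanged on the right of the arrow.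

Where does H4 go? It leaves C4 and ends on O3, the carbonyl oxygen of the other ester group in the same molecule. As C1-O7 is lost, C4-C1 rises to a double bond, O7-C2 rises to a double bond, and C2-O3 drops to a single bond. At the saddle point the reacting atoms form a ring of six atoms: H4, C4, C1, O7, C2 and O3.

What comes out? You get two molecules. One is `[CH2:1]=[CH:4]OC(C)=O`, vinyl acetate, with the acetoxy group still on C4 and C1 now a methylene end. The other is `[O:7]=[C:2]([OH:3])C(F)(F)F`, trifluoroacetic acid, in which O7 is the carbonyl oxygen on C2 and O3 bears the former H4.

Geometries from B3LYP-D3(BJ)/def2-SVP; on them electronic energies in the gas phase, barriers from the reactant at its lowest located minimum. 52.7 kcal/mol at B3LYP/def2-SVP, 51.9 kcal/mol at B3LYP-D3(BJ)/def2-SVP: this step's barrier moves by -0.8 kcal/mol between the two. That move has a median of -0.2 kcal/mol in its class (202 steps computed alike) and runs from -1.0 kcal/mol to +0.7 kcal/mol in eight of ten: this step lies inside that span. The class's median move, -0.2 kcal/mol, is small: what counts on a next step of this class computed alike is the allowance: the barrier at B3LYP/def2-SVP with the median added came within 0.9 kcal/mol of the barrier at B3LYP-D3(BJ)/def2-SVP in eight of ten or more of these steps. This step's own sum, 52.5 kcal/mol, misses its barrier at B3LYP-D3(BJ)/def2-SVP by 0.6 kcal/mol: within the allowance; without the median added the miss is 0.8 kcal/mol; this step is itself among the 202 steps counted.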